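`COC[N:1]=[N+:5]=[N-:6].C[C:9]1=[CH:2]C1`

Five atoms make up the ring of reacting atoms at the saddle point: N1, N5 and N6 of the azide, C2 and C9 of the cyclopropene. The azide is `COC[N:1]=[N+:5]=[N-:6]`, with a methoxymethyl group on N1. The alkene partner is `C[C:9]1=[CH:2]C1`, a ring of three carbons whose double bond runs between C9, which bears a methyl group, and C2, which bears a hydrogen.

What has to happen to reach `COC[N:1]1[N:5]=[N:6][C@H:2]2C[C@@:9]12C`? N1-C9 forms and N6-C2 forms, the only two new bonds of the step. C9-C2 drops to a single bond, and N1-N5 drops to a single bond as well. The product keeps the three-membered carbon ring and carries a new ring with three nitrogen atoms on the edge that was the double bond.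

Where do the geometries come from? The saddle point and the minima on both sides were optimised at B3LYP-D3(BJ)/def2-SVP, and every other level named below is a single point on those structures. As a convention for what comes next, energies are given in electronic energy at B3LYP-D3(BJ)/def2-SVP in the gas phase, unless something else is named, and a barrier is counted from the separated molecules.

How does the barrier of this one step differ once the geometry's own level is left? The level that differs from it in the basis set alone is taken up at the start: set against B3LYP-D3(BJ)/def2-SVP, B3LYP-D3(BJ)/def2-TZVP//B3LYP-D3(BJ)/def2-SVP raises the barrier, counted from the separated molecules, by 3.8 kcal/mol, both in electronic energy in the gas phase.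

What does the second family of levels do? Set against B3LYP-D3(BJ)/def2-SVP, PBE0-D3(BJ)/def2-SVP//B3LYP-D3(BJ)/def2-SVP moves the barrier, counted from the separated molecules, by 0.1 kcal/mol, which counts as about the same, both in electronic energy in the gas phase. With the other basis set, set against B3LYP-D3(BJ)/def2-SVP, PBE0-D3(BJ)/def2-TZVP//B3LYP-D3(BJ)/def2-SVP raises the barrier, counted from the separated molecules, by 3.4 kcal/mol, both in electronic energy in the gas phase.

Two levels remain. Set against B3LYP-D3(BJ)/def2-SVP, ωB97X-D/def2-SVP//B3LYP-D3(BJ)/def2-SVP raises the barrier, counted from the separated molecules, by 3.6 kcal/mol, both in electronic energy in the gas phase. For the remaining level, set against B3LYP-D3(BJ)/def2-SVP, ωB97M-V/def2-TZVP//B3LYP-D3(BJ)/def2-SVP raises the barrier, counted from the separated molecules, by 5.7 kcal/mol, both in electronic energy in the gas phase.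

How high, then, is the barrier at each of these levels? In the calculation, with the saddle point and the minima on both sides kept as optimised at B3LYP-D3(BJ)/def2-SVP, the barrier in electronic energy above the separated molecules in the gas phase comes to 9.4 kcal/mol at B3LYP-D3(BJ)/def2-SVP, 13.2 kcal/mol at B3LYP-D3(BJ)/def2-TZVP, 9.5 kcal/mol at PBE0-D3(BJ)/def2-SVP, 12.9 kcal/mol at PBE0-D3(BJ)/def2-TZVP, 15.2 kcal/mol at ωB97M-V/def2-TZVP and 13.0 kcal/mol at ωB97X-D/def2-SVP.

And what does the step give back once the ring has closed? At the geometry's own level the calculation finds a reaction energy in electronic energy between the separate, relaxed molecules of the two sides at B3LYP-D3(BJ)/def2-SVP in the gas phase that comes to -54.1 kcal/mol. The same question put with the other basis set yields a reaction energy in electronic energy between the separate, relaxed molecules of the two sides at B3LYP-D3(BJ)/def2-TZVP//B3LYP-D3(BJ)/def2-SVP in the gas phase that comes to -46.5 kcal/mol. Next come a reaction energy in electronic energy between the separate, relaxed molecules of the two sides at PBE0-D3(BJ)/def2-SVP//B3LYP-D3(BJ)/def2-SVP in the gas phase that comes to -62.0 kcal/mol and a reaction energy in electronic energy between the separate, relaxed molecules of the two sides at PBE0-D3(BJ)/def2-TZVP//B3LYP-D3(BJ)/def2-SVP in the gas phase that comes to -56.0 kcal/mol. The two remaining single points return a reaction energy in electronic energy between the separate, relaxed molecules of the two sides at ωB97X-D/def2-SVP//B3LYP-D3(BJ)/def2-SVP in the gas phase that comes to -61.2 kcal/mol and a reaction energy in electronic energy between the separate, relaxed molecules of the two sides at ωB97M-V/def2-TZVP//B3LYP-D3(BJ)/def2-SVP in the gas phase that comes to -56.1 kcal/mol.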